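`Fc1ccc([N:2]=[N+:9]=[N-:6])cc1.COC[CH:4]=[CH2:7]>>COC[C@@H:4]1[N:2](c2ccc(F)cc2)[N:9]=[N:6][CH2:7]1`

`CC(C)(C)[N:2]=[N+:9]=[N-:6].COC[CH:4]=[CH2:7]>>COC[C@H:4]1[N:2](C(C)(C)C)[N:9]=[N:6][CH2:7]1`

The two reactions shown share their class: either one, taken from left to right as drawn, is a 1,3-dipolar cycloaddition of an azide to an alkene.

In the 4-fluorophenyl member and the tert-butyl member alike, the left-hand side holds the same alkene, whose C4 and C7 are joined by a double bond, with C7 a terminal methylene and C4 bearing a methoxymethyl group. Beside it stands in each case an organic azide, a chain of three nitrogen atoms N2, N9 and N6 in which N9 carries a formal positive charge and N6 a formal negative charge. Each right-hand side is one neutral molecule with a five-membered ring, closed through N2, N9, N6, C7 and C4 in that order. Two bonds exist there that the left-hand side lacks: N2-C4 forms and N6-C7 forms. C4-C7 drops to a single bond, N2-N9 drops to a single bond, and the formal charges on N9 and N6 are gone. No pair of atoms bonded on the left-hand side comes apart. The one changed group is the substituent on N2: the 4-fluorophenyl member has a 4-fluorophenyl group there, bound through a ring carbon with the fluorine in the para position, and the tert-butyl member has a tert-butyl group, bound through its central carbon. On both sides of each reaction this group sits directly on N2, an atom whose bonds change; on the right-hand side it is also next to C4 and N9.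

Reaction energies are ranked with their signs, the more negative being the lower, and not ranked at 1.0 kcal/mol or less apart; the four numbers rest on the structures optimised at B3LYP-D3(BJ)/def2-SVP; what is compared throughout is the electronic reaction energy in the gas phase; a reaction energy is, for both members, the difference between the separate, relaxed molecules of the two sides, left-hand side subtracted from right-hand side.

At B3LYP-D3(BJ)/def2-SVP the reaction energy of the 4-fluorophenyl member is -29.3 kcal/mol and that of the tert-butyl member -28.1 kcal/mol: the 4-fluorophenyl member is lower in reaction energy by 1.2 kcal/mol.

For the reaction energy at ωB97M-V/def2-TZVP the calculation returns -31.1 kcal/mol for the 4-fluorophenyl member and -29.5 kcal/mol for the tert-butyl member; the two differ by 1.6 kcal/mol, with the 4-fluorophenyl member the lower.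

Run the tert-butyl member's reaction forwards and the 4-fluorophenyl member's backwards, on paper: the energy of that exchange is the tert-butyl member's reaction energy less the 4-fluorophenyl member's.

From B3LYP-D3(BJ)/def2-SVP to ωB97M-V/def2-TZVP, -1.8 kcal/mol is the shift of the 4-fluorophenyl member's reaction energy and -1.4 kcal/mol that of the tert-butyl member's: the difference goes from +1.2 kcal/mol to +1.6 kcal/mol, a change of 0.4 kcal/mol.

Within the class (490 counted pairs from 505 reactions), this change of level shifts a reaction energy by 2.9 kcal/mol and the difference within a pair by 0.4 kcal/mol, median sizes; in eight pairs out of ten the difference changes by at most 0.9 kcal/mol; ranking is possible at B3LYP-D3(BJ)/def2-SVP for 350 pairs: at ωB97M-V/def2-TZVP the ranking comes out the same in 297, opposite in 3, too close to call in 50; this pair is part of that count.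

In the case of one more pair from this class, the difference at B3LYP-D3(BJ)/def2-SVP serves as the estimate at ωB97M-V/def2-TZVP, to within 0.9 kcal/mol eight times out of ten; of the 350 ranked pairs the ranking survives in 297; one reaction energy alone shifts by 2.9 kcal/mol in the median, at least double the 0.4 kcal/mol of a difference; the accuracy of either level is not what these counts test.

Carried over unchanged, this pair's difference would be off by 0.4 kcal/mol, within the 0.9 kcal/mol allowed; the ranking is the same both times: the 4-fluorophenyl member lies lower at B3LYP-D3(BJ)/def2-SVP and at ωB97M-V/def2-TZVP.

How often such an estimate holds was counted on some computed cases of the class; for further cases it may hold less often.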